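The task is to name the bonds to be made and broken, label by label, in `CC[C:9]#[N+:1][CH2-:7].C[C@H](Br)[CH:2]=[O:4]>>CC[C:9]1=[N:1][CH2:7][O:4][C@H:2]1[C@H](C)Br`. The step drawn here, read from left to right, is a 1,3-dipolar cycloaddition of a nitrile ylide to a carbonyl group.

Two bonds form: C9-C2 and C7-O4. C2-O4 drops to a single bond. Two molecules stand on the left. One is the nitrile ylide: C7 is a methylene end drawn with a formal negative charge, and it is bonded to N1, drawn with a formal positive charge. N1 is joined by a triple bond to C9, which carries an ethyl group. The other molecule is an aldehyde: C2 carries one hydrogen, has a double bond to O4, and is attached to a carbon bearing bromine, a methyl group and a hydrogen, with its configuration drawn. One molecule stands on the right, with no formal charges, and it contains a five-membered ring. Going round that ring from C9, the atoms are N1, C7, O4 and C2, and C2 is bonded back to C9. C9 and N1 are joined there by a double bond. C7 is a methylene group between N1 and O4. C2 carries a hydrogen and the bromine-bearing carbon, and it is drawn as a stereocentre with a defined configuration.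

A reaction energy is the difference between the separate, relaxed molecules of the two sides; the comparison is of electronic energies in the gas phase; the geometries come from B3LYP-D3(BJ)/def2-SVP and stay the same at both levels. For this step the calculation gives a reaction energy of -58.2 kcal/mol at B3LYP-D3(BJ)/def2-SVP and of -53.3 kcal/mol at B3LYP-D3(BJ)/def2-TZVP; the shift is +4.9 kcal/mol. Among the 51 steps counted for this class, the median shift is +4.8 kcal/mol and eight of ten fall between +3.8 kcal/mol and +7.0 kcal/mol; this step, one of those counted, lies inside that span. For a further step in this class, the reaction energy at B3LYP-D3(BJ)/def2-TZVP is estimated as the one at B3LYP-D3(BJ)/def2-SVP plus 4.8 kcal/mol; 2.2 kcal/mol is the margin, that span's farthest reach from its median; it is the shift's spread that the margin measures: how near either level comes to the true value is another matter. For this step the rule yields -58.2 kcal/mol plus 4.8 kcal/mol, that is -53.4 kcal/mol, where B3LYP-D3(BJ)/def2-TZVP gives -53.3 kcal/mol, a gap of 0.1 kcal/mol, inside the margin. This step's reaction energy is better taken from ωB97M-V/def2-TZVP, which on the same geometries gives -64.3 kcal/mol.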